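Trust the drawing first, and nothing else yet. In `Clc1ccc([CH:5]=[N+:7]=[N-:4])cc1` C5 carries one hydrogen and a chlorophenyl ring, and it is bonded to N7, which bears the formal positive charge, while N4 at the end of the chain bears the formal negative charge. In `NC(=O)[CH:3]=[CH2:8]` C3 carries the amide group through its carbonyl carbon, and C8 is the methylene end of the double bond C3-C8. The step as drawn is `Clc1ccc([CH:5]=[N+:7]=[N-:4])cc1.NC(=O)[CH:3]=[CH2:8]>>NC(=O)[C@H:3]1[C@H:5](c2ccc(Cl)cc2)[N:7]=[N:4][CH2:8]1`. As drawn, from left to right, this step is a 1,3-dipolar cycloaddition of a diazo compound to an alkene.

Check the drawing against itself. Two bonds form, C5-C3 and N4-C8. C3-C8 drops to a single bond, and C5-N7 drops to a single bond too. The product as drawn holds a five-membered ring, and nothing in it carries a formal charge. In it the amide group stands on C3 and the chlorophenyl ring on C5, so the new bond C5-C3 joins the two carbons that bear these groups. C3 keeps its hydrogen, and C5 keeps its own. N7 and N4 stay joined, by a double bond, and N4 now holds C8.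

Before any number is taken on trust, its terms must be plain. What follows is electronic energy at B3LYP-D3(BJ)/def2-SVP in the gas phase wherever nothing else is named, with each barrier counted from the complex of the two partners. The bond orders are of Wiberg's kind, in the IAO basis. The path runs in one stage.

Start with the pairs that must meet: C5 with C3, N4 with C8. What separates each pair near the start of the stretch? 4% into the stretch of the path in which the bonds change, the electronic energy at B3LYP-D3(BJ)/def2-SVP in the gas phase stands at 6.7 kcal/mol above the complex of the two partners; C5-C3 is 2.71 Å long (bond order 0.05), N4-C8 is 2.58 Å long (0.07).

The atom to keep watching is C5, which holds the chlorophenyl ring. Where does the transition state lie? The transition state comes at 46% of the stretch of the path in which the bonds change. And the two forming bonds, C5-C3 and N4-C8: how much of their change in bond order have they made there? The two forming bonds have made 36% of their change in bond order at the transition state, on average: by that measure (under 40% early, over 60% late) it is early; where it lies on the way, in per cent of the stretch, is another measure.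

How high does the transition state stand? The calculation gives a barrier of 16.5 kcal/mol in electronic energy above the complex of the two partners at B3LYP-D3(BJ)/def2-SVP in the gas phase. Beside it stands a barrier of 18.1 kcal/mol in electronic energy above the complex of the two partners at ωB97M-V/def2-TZVP//B3LYP-D3(BJ)/def2-SVP in the gas phase.

What do C5-C3 and N4-C8 measure at a point beyond the transition state? 74% into the stretch of the path in which the bonds change, the electronic energy at B3LYP-D3(BJ)/def2-SVP in the gas phase stands at 5.4 kcal/mol above the complex of the two partners; C5-C3 is 1.95 Å long (bond order 0.68), N4-C8 is 1.80 Å long (0.76). At 74% of that stretch the path is not yet at its end: the energy there lies 26.9 kcal/mol above the minimum at the product end of the path. For the whole step, the calculation gives a -21.5 kcal/mol reaction energy in electronic energy between the minima at the two ends of the path at B3LYP-D3(BJ)/def2-SVP in the gas phase. This step's reaction energy is better taken from ωB97M-V/def2-TZVP, which on the same geometries gives -30.1 kcal/mol.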